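What barrier does this step have in two kinds of calculation, and what is there to allow for on a next step of its class?

The bonds to be made and broken come straight from the reaction, `[H]/N=[CH:3]/[O:4]/[CH:5]=[CH:2]/O>>[H]/N=[CH:3]/[CH:2](O)[CH:5]=[O:4]`: C3-C2 forms and C3-O4 breaks. What changes in this step is this: a carbon-carbon bond forms, a carbon-oxygen bond breaks, a carbon-oxygen single bond becomes a double bond and a carbon-carbon double bond becomes a single bond; the class of this step holds steps that start from one molecule, taken from a public data set and computed anew, that share one pattern of such changes with it. Membership goes by the changing bonds and by which of them share an atom, not by what else the molecule bears; the largest member has 10 non-hydrogen atoms.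

Start with the reactant, an open chain of six non-hydrogen atoms. One end of it is a nitrogen that carries a hydrogen and is double-bonded to C3. C3 carries a hydrogen of its own and is joined through O4 to C5. C5 carries a hydrogen and is double-bonded to C2, and C2 carries a hydrogen and a hydroxyl group, the other end of the chain. O4 and C2 both stand on C5, so the unit of C3 and its nitrogen shifts from one neighbour of C5 to the other. At the saddle point the reacting atoms C3, O4, C5 and C2 form a ring of four atoms. C5-O4 rises to a double bond and C5-C2 drops to a single bond. The product `[H]/N=[CH:3]/[CH:2](O)[CH:5]=[O:4]` is a three-carbon chain: C5 and O4 now make an aldehyde group, C2 bears C3, C5, the hydroxyl group and a hydrogen, and C3 bears C2 in place of O4.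

Electronic energies in the gas phase, barriers from the minimum at the reactant end of the path; both levels on geometries from B3LYP-D3(BJ)/def2-SVP. 58.3 kcal/mol at B3LYP-D3(BJ)/def2-SVP, 59.9 kcal/mol at ωB97M-V/def2-TZVP: this step's barrier moves by +1.6 kcal/mol between the two. Over 82 steps of the class, computed alike, that change has a median of +1.4 kcal/mol; its middle eight tenths run from -0.2 kcal/mol to +2.8 kcal/mol: this step lies inside that span. A median move of +1.4 kcal/mol against an allowance of 1.6 kcal/mol: on a next step of this class computed alike the median settles little; the barrier at B3LYP-D3(BJ)/def2-SVP with the median added came within that allowance of the barrier at ωB97M-V/def2-TZVP in eight of ten or more of these steps. If nothing is added, this step's barrier at B3LYP-D3(BJ)/def2-SVP is 1.6 kcal/mol off the one at ωB97M-V/def2-TZVP; once the median is added the distance is 0.2 kcal/mol (the sum: 59.7 kcal/mol): within the allowance. This step belongs to the 82 steps counted.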